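`[H]/N=[C:5](\[CH3:6])[C:1](C)(N)[C:9](=O)O`

The ring of atoms in which the bonds change holds four atoms at the saddle point, C1, C5, C6 and C9, in the reaction `[H]/N=[C:5](\[CH3:6])[C:1](C)(N)[C:9](=O)O>>C[C:1](N)=[C:5]=N.O=[C:9](O)[CH3:6]`. What changes in this step is this: a carbon-carbon bond forms, two carbon-carbon bonds break and a carbon-carbon single bond becomes a double bond; the class of this step holds steps that start from one molecule, taken from two public data sets and computed anew, that share one pattern of such changes with it. Membership goes by the changing bonds and by which of them share an atom, not by what else the molecule bears; the largest member has 10 non-hydrogen atoms.

The reactant is an amino acid whose alpha carbon, C1, bears four groups: a methyl group, an amino group, the carboxylic acid carbon C9 and the imine carbon C5. C5 has a double bond to a nitrogen that carries one hydrogen, and its remaining single bond goes to the methyl carbon C6. C9 carries a carbonyl oxygen and a hydroxyl group. C6 and C9 are separated by two atoms, C5 and C1, and they share no bond in the reactant. C6-C9 forms, joining that methyl carbon to the acid carbon. C1-C9 breaks, and C6-C5 breaks. C1-C5 rises to a double bond. One molecule gives two. The first product, `[CH3:6][C:9](=O)O`, is acetic acid, with C6 as the methyl group on C9. The second, `C[C:1](N)=[C:5]=N`, is a ketenimine: C1 now bears its methyl group, its amino group and a double bond to C5, and C5 stands between two double bonds, one to C1 and one to the nitrogen.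

In this class one molecule passes through the saddle point; its barriers here are measured from the minimum at the reactant end of the path, at B3LYP-D3(BJ)/def2-SVP, on that level's own geometries and harmonic frequencies, the gas ideal at 1 atm, 298.15 K. A free energy of activation holds more than the electronic barrier: the changes in zero-point energy and thermal enthalpy, and the entropy change times minus the temperature. This step has an electronic barrier of 96.1 kcal/mol; in free energy it stands at 92.3 kcal/mol: a correction of -3.8 kcal/mol. In the 406 steps counted for this class the median correction is -2.1 kcal/mol, four in five from -3.5 kcal/mol to -1.0 kcal/mol; this step's correction lies under that range. The rule to carry over: electronic barrier less 2.1 kcal/mol gives the barrier in free energy, within 1.4 kcal/mol for at least four in five counted steps. Here: 94.0 kcal/mol with the median correction, 92.3 kcal/mol by the calculation: 1.7 kcal/mol apart, outside the margin.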